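`c1ccc([C:8]2=[CH:5][C:3](=[O:2])[C:9](=[O:4])[O:1]2)c(-c2ccncc2)c1`

The reacting ring carries one aryl group, on C8, and that aryl group has a pyridine ring on the carbon next to its point of attachment: `c1ccc([C:8]2=[CH:5][C:3](=[O:2])[C:9](=[O:4])[O:1]2)c(-c2ccncc2)c1>>c1ccc([C:8]([CH:5]=[C:3]=[O:2])=[O:1])c(-c2ccncc2)c1.[C-:9]#[O+:4]`. As drawn, from left to right, this step is a loss of carbon monoxide from a furan-2,3-dione to an alpha-oxoketene.

The starting molecule has a five-membered ring made of O1, C8, C5, C3 and C9. C8 holds the aryl group and is bonded to O1 and, by a double bond, to C5, which carries the one hydrogen of the ring. C3 and C9 are two carbonyl carbons bonded to each other, C3 with O2 and C9 with O4, and C9 also has O1 as a ring neighbour. The drawing cuts C9 out at both of its ring bonds: O1-C9 breaks and C9-C3 breaks, in the same step. C9 leaves with O4 as carbon monoxide, and C9-O4 rises to a triple bond, drawn with a formal minus on C9 and a formal plus on O4. The ring opens into a chain. O1-C8 rises to a double bond, which gives a ketone carbon bearing the aryl group. C5-C8 drops to a single bond. C3-C5 rises to a double bond, and the chain ends in the ketene unit of C5, C3 and O2.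

Every structure stays as optimised in the gas phase; a solvent model changes the energy alone; one level serves throughout, B3LYP-D3(BJ)/def2-SVP, and the energies are electronic; the zero of every barrier is the reactant at its lowest located minimum. From the gas phase to a conductor-like polarizable continuum model of toluene this step's barrier goes from 28.7 kcal/mol to 30.1 kcal/mol, and the shift is +1.4 kcal/mol. Across the 368 steps counted in this class, the median of the shifts is +1.7 kcal/mol, and +0.9 kcal/mol to +2.0 kcal/mol is the span of eight in ten; this step belongs to those counted and lies within that span. If a further step of this class is in question, add 1.7 kcal/mol to the value in the gas phase, and the result estimates that step's barrier in the conductor-like model of toluene, plus or minus 0.8 kcal/mol, the farthest that the span runs from its median; the margin is as wide as the shift scatters in the class and says nothing of a model's accuracy. Taking this step as the case, 28.7 kcal/mol plus 1.7 kcal/mol is 30.4 kcal/mol, and the calculation in the conductor-like model of toluene has 30.1 kcal/mol, so that 0.3 kcal/mol lies between the two, inside the margin; had nothing been added, 1.4 kcal/mol would lie between the two.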